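Student: How high is the barrier when `[H]/N=C(\C#C)NC` closes to `[H]/N=c1\cc1NC`, and what does the transition state look like?

Let me answer by way of a forecast that was made from the structures alone, and then walk through the calculation item by item. On seeing the two structures, the forecaster thought of a rearrangement done in one motion. It pictured the methylamino nitrogen moving from one carbon to its neighbour while a small carbon ring closes next to it.

Here is what the drawings themselves say. The labelled reaction is `[H]/N=[C:9](\[C:5]#[CH:7])[NH:8]C>>[H]/N=[c:9]1\[cH:7][c:5]1[NH:8]C`. In the reactant, N8 carries the methyl group and is attached to C9, the carbon that also bears the imine nitrogen. C9 is attached to C5, and C5 is joined to the terminal carbon C7 by the triple bond. In the product, N8 sits on C5, and the three carbons C9, C5 and C7 make up a ring. So N8-C5 forms, C9-C7 forms, and N8-C9 breaks.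

Now the reasoning toward the numbers. The forecaster argued that the bond from N8 to the amidine carbon should be costly to give up, and that bending the linear alkyne would be expensive as well. It reasoned that the two nitrogen groups could soften this somewhat, but it still expected a transition state lying clearly above the reactant. For the geometry, the forecaster pictured the alkyne bending enough that C9 and C7 would already be close at the saddle point. It expected the new bond from N8 to C5 to be somewhat the longer of the two forming bonds, since the forecaster pictured the migrating nitrogen as bridging between C9 and C5. The forecaster assumed that the three bonds would change in a balanced way and that no strong driving force would pull the saddle point to either side, so it expected a central transition state.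

Then the calculation, beginning with the geometry. The reacting atoms N8, C9, C5 and C7 form a ring of four atoms at the saddle point. For the nitrogen's new attachment, the optimised structure has an N8-C5 distance of 1.50 Å at the transition state, on the way to an N8-C5 distance of 1.33 Å at the product end of the path. On that contact, the blind forecast of 1.95 Å for N8-C5 at the transition state is 0.45 Å longer than the calculated value. The ring-closing pair of carbons comes next: there the saddle point shows a C9-C7 distance of 2.57 Å, against a C9-C7 distance of 1.43 Å at the product end of the path. The blind forecast of 1.90 Å for C9-C7 at the transition state is 0.67 Å shorter than the calculated value. The bond that N8 leaves starts with an N8-C9 distance of 1.37 Å at the reactant end of the path and stands at an N8-C9 distance of 1.85 Å at the transition state.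

Distances are one view of the saddle point, and bond orders are another. A word on definitions: the bond orders are of Wiberg's kind, in the IAO basis and the charges are IAO charges, at B3LYP-D3(BJ)/def2-SVP. By that count, N8-C5 has made 63% of its change in bond order at the transition state, and N8-C9 has made 62% of its change in bond order. For the carbon pair, C9-C7 has made 5% of its change in bond order. The alkyne unit itself carries a bond order of 1.75 for C5-C7. Across the set, on average the three forming and breaking bonds stand at 43% of their change in bond order, and the calculation assigns a synchronicity of 0.55 at the transition state. The bond changes are thus less balanced than the forecaster assumed, with C9-C7 lagging behind the others. As to where on the path the saddle point lies, the blind forecast that the transition state would be central holds: this is a central transition state.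

Last, your question about the height. The convention comes before the number: energies are given in electronic energy at ωB97M-V/def2-TZVP//B3LYP-D3(BJ)/def2-SVP in the gas phase, unless something else is named, and a barrier is counted from the minimum at the reactant end of the path. The product side is reached with a reaction energy of 12.0 kcal/mol in electronic energy between the minima at the two ends of the path at ωB97M-V/def2-TZVP//B3LYP-D3(BJ)/def2-SVP in the gas phase. The climb itself comes out as a 75.7 kcal/mol barrier in electronic energy above the minimum at the reactant end of the path at ωB97M-V/def2-TZVP//B3LYP-D3(BJ)/def2-SVP in the gas phase. Set against this figure, the blind forecast of 52.0 kcal/mol for the barrier in electronic energy above the minimum at the reactant end of the path at ωB97M-V/def2-TZVP//B3LYP-D3(BJ)/def2-SVP in the gas phase lies 23.7 kcal/mol under the calculated value.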